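`C[C:6]1(C)[O:7][CH:3]=[C:9]1c1ccc([N+](=O)[O-])cc1>>C[C:6](C)=[C:9](c1ccc([N+](=O)[O-])cc1)[CH:3]=[O:7]`

`C[C:6]1(C)[O:7][CH:3]=[C:9]1C(=O)C(F)(F)F>>C[C:6](C)=[C:9](C(=O)C(F)(F)F)[CH:3]=[O:7]`

As drawn, from left to right, either reaction is a four-electron ring opening of a 2H-oxete.

The single change between the two structures is the group on C9: the 4-nitrophenyl member carries a 4-nitrophenyl group there, and the trifluoroacetyl member carries a trifluoroacetyl group. Each reactant contains a four-membered ring of one oxygen and three carbons. Around that ring, C6 is bonded to O7, O7 to C3, C3 to C9 by a double bond, and C9 back to C6. C6 bears two methyl groups and C3 bears one hydrogen. In both members the drawn change is the same: O7-C6 breaks and the ring opens. No new bond joins atoms that stood apart in the reactant. O7-C3 rises to a double bond, C9-C6 rises to a double bond, and C3-C9 drops to a single bond. The varied group is attached directly to C9, a ring atom bonded to C6, the carbon end of the breaking bond, and it remains on C9 in the product. In the 4-nitrophenyl member the link to C9 runs through a carbon of the benzene ring, with the nitro group para to it; in the trifluoroacetyl member it runs through a carbonyl carbon that bears a trifluoromethyl group. Each product is an open chain: C3 and O7 make up an aldehyde group on C9, and C9 is doubly bonded to C6, which still bears its two methyl groups. The product of the trifluoroacetyl member holds an aldehyde and a ketone on the same carbon.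

A gap is called only where it is larger than 1.0 kcal/mol; the numbers compared are barriers at B3LYP-D3(BJ)/def2-SVP in the gas phase; the two barriers have one kind of zero: the reactant at its lowest located minimum; both kinds of energy are asked on one set of geometries, optimised at B3LYP-D3(BJ)/def2-SVP, with the harmonic frequencies from there; a free energy here means 298.15 K and an ideal gas at 1 atm for every molecule.

The barriers in electronic energy are 23.6 kcal/mol for the 4-nitrophenyl member and 18.9 kcal/mol for the trifluoroacetyl member; the gap is 4.7 kcal/mol, and the lower barrier is the trifluoroacetyl member's.

In free energy one finds a barrier of 21.8 kcal/mol for the 4-nitrophenyl member and of 17.2 kcal/mol for the trifluoroacetyl member: the trifluoroacetyl member has the lower one, by 4.6 kcal/mol.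

With the change of the kind of energy the 4-nitrophenyl member's barrier moves by -1.8 kcal/mol and the trifluoroacetyl member's by -1.7 kcal/mol; with its sign, as the trifluoroacetyl member's barrier less the 4-nitrophenyl member's, the gap reads -4.7 kcal/mol and then -4.6 kcal/mol: a move of 0.1 kcal/mol.

Taking the counted pairs of the class together, 368 pairs of 264 reactions, a barrier's move has a median size of 1.9 kcal/mol, a gap's move one of 0.4 kcal/mol, and eight of ten gaps move by no more than 1.0 kcal/mol; among the 296 pairs with a called gap in electronic energy the order is the same in free energy for 282, the other way round for none and too close to call for 14; this pair is among those counted.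

Where a further pair of the class comes in, the gap in electronic energy carries over to free energy as it is, within 1.0 kcal/mol in eight cases of ten; the barriers themselves move at least twice as far: 1.9 kcal/mol in the median against 0.4 kcal/mol; these numbers leave aside how near the harmonic treatment comes to the truth.

Worked on this pair: a move of 0.1 kcal/mol, within the 1.0 kcal/mol that eight of ten keep; the trifluoroacetyl member has the lower barrier in electronic energy and in free energy alike: the order holds.

How often such an estimate holds was counted on some computed cases of the class; for further cases it may hold less often.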